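`C[C@H:6]1[CH:7]=[C:3](c2ccccc2F)[CH2:5][S:1]1(=O)=O`

Both reactions start from the same five-membered ring of S1, C5, C3, C7 and C6, with two oxygens on S1, a methyl group on C6 and a double bond between C7 and C3: `C[C@H:6]1[CH:7]=[C:3](c2ccccc2F)[CH2:5][S:1]1(=O)=O` and `C[Si](C)(C)O[C:3]1=[CH:7][C@@H:6](C)[S:1](=O)(=O)[CH2:5]1`. Drawn for the 2-fluorophenyl member, the reaction is `C[C@H:6]1[CH:7]=[C:3](c2ccccc2F)[CH2:5][S:1]1(=O)=O>>C/[CH:6]=[CH:7]/[C:3](c1ccccc1F)=[CH2:5].O=[S:1]=O`. C6-S1 and C5-S1 break and sulfur dioxide leaves; C6-C7 rises to a double bond, C3-C5 rises to a double bond, and C7-C3 drops to a single bond. One group differs: C3 carries a 2-fluorophenyl group in one member and a trimethylsiloxy group, bonded through its oxygen, in the other. C3 holds neither breaking bond; it is joined to C5, which loses its bond to S1, and to C7. How high is the barrier with each group on C3? Does the change reach C5-S1, the breaking bond on the atom beside C3, and does it reach C6-S1 as well?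

Energies are given in electronic energy at ωB97M-V/def2-TZVP//B3LYP-D3(BJ)/def2-SVP in the gas phase and a barrier is counted from the reactant at its lowest located minimum, unless something else is named. In the calculation, going from the trimethylsiloxy member to the 2-fluorophenyl member raises the barrier in electronic energy above the reactant at its lowest located minimum at ωB97M-V/def2-TZVP//B3LYP-D3(BJ)/def2-SVP in the gas phase by 3.2 kcal/mol, from 29.4 kcal/mol to 32.6 kcal/mol.

Now the two transition states, beginning with the bond on the atom beside C3. For this bond, C5-S1 at the transition state of the trimethylsiloxy member, 2.05 Å, is shorter than that bond at the transition state of the 2-fluorophenyl member, 2.14 Å. The other breaking bond sits on C6, which is joined to C3 through C7. The optimised structures have C6-S1 measuring 2.43 Å at the transition state of the trimethylsiloxy member and C6-S1 measuring 2.46 Å at the transition state of the 2-fluorophenyl member.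

By bond order is meant the Wiberg bond order in the IAO basis, at B3LYP-D3(BJ)/def2-SVP. How far has each breaking bond come? At the transition state of the trimethylsiloxy member, C5-S1 is less advanced than C6-S1, and C6-S1 is further along than C5-S1 at the transition state of the 2-fluorophenyl member. Across the two bonds, the mean share of their change in bond order that the two breaking bonds have made at the transition state of the trimethylsiloxy member, 47%, is smaller than that at the transition state of the 2-fluorophenyl member, 53%. How evenly do they change? Here the synchronicity at the transition state of the trimethylsiloxy member, 0.72, is smaller than that at the transition state of the 2-fluorophenyl member, 0.81, and the transition state is central in both members.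

Where does the step end? With the diene and sulfur dioxide as separate molecules, the reaction energy in electronic energy between the separate, relaxed molecules of the two sides at ωB97M-V/def2-TZVP//B3LYP-D3(BJ)/def2-SVP in the gas phase for the trimethylsiloxy member, 16.6 kcal/mol, is lower than that for the 2-fluorophenyl member, 18.3 kcal/mol. As a second energy for the same step, the barrier in electronic energy above the reactant at its lowest located minimum at B3LYP-D3(BJ)/def2-SVP in the gas phase for the 2-fluorophenyl member, 19.8 kcal/mol, is higher than that for the trimethylsiloxy member, 15.1 kcal/mol.

Does the C5-S1 distance at the transition state go along with the barrier here?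

In this pair the lower barrier in electronic energy above the reactant at its lowest located minimum at ωB97M-V/def2-TZVP//B3LYP-D3(BJ)/def2-SVP in the gas phase goes with the shorter C5-S1 distance at the transition state.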